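In the step `COC(=O)[C:3](/[CH:9]=[N:7]/c1ccccc1F)=[N+:1]=[N-:8]>>COC(=O)[c:3]1[cH:9][n:7](-c2ccccc2F)[n:8][n:1]1`, C3 bears the ester group and the diazo unit, in which N1 is joined to C3 and N8 is the terminal atom. C9 next to it is the imine carbon with its one hydrogen, and the imine nitrogen N7 carries the fluorophenyl group, with fluorine on the ring position next to the point of attachment. The new bond is N7-N8. The triazole of the product is a five-membered ring, and it keeps both the ester group and the fluorophenyl group.

The step drawn here, read from left to right, is a ring closure of an alpha-diazoimine to a 1,2,3-triazole.

From these structures one would expect a concerted closure. The forecaster reasoned that the ester group would stabilise the reactant through conjugation at C3. It expected part of that delocalization to be given up on the way to the transition state, at some cost in energy. The forecaster argued that the fluorophenyl group would slightly weaken the lone pair of N7 as a nucleophile. It judged that the atoms would need limited reorganization to reach the ring. For the end of the step, the forecaster reasoned that a reactive diazo group would give way to an aromatic ring with a new single bond between two nitrogens. It expected these two gains to release energy, and it assumed that the ester would stay conjugated with the new ring.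

For the energies that follow, unless something else is named, an energy here is an electronic energy at ωB97M-V/def2-TZVP on geometries from B3LYP-D3(BJ)/def2-SVP in the gas phase, and a barrier is counted from the reactant at its lowest located minimum. Counted in this way, the calculation gives a barrier of 9.1 kcal/mol in electronic energy above the reactant at its lowest located minimum at ωB97M-V/def2-TZVP//B3LYP-D3(BJ)/def2-SVP in the gas phase. Concerning the climb, the blind forecast of 15.0 kcal/mol for the barrier in electronic energy above the reactant at its lowest located minimum at ωB97M-V/def2-TZVP//B3LYP-D3(BJ)/def2-SVP in the gas phase came out 5.9 kcal/mol too high.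

The path offers a starting point of its own, and from there the calculation reaches a barrier of 9.1 kcal/mol in electronic energy above the minimum at the reactant end of the path at ωB97M-V/def2-TZVP//B3LYP-D3(BJ)/def2-SVP in the gas phase.

The next question is what the level of theory does to the barrier. On the geometries optimised at B3LYP-D3(BJ)/def2-SVP, the saddle point's and those of the minima on both sides, the barrier in electronic energy above the reactant at its lowest located minimum in the gas phase comes to 6.3 kcal/mol at B3LYP-D3(BJ)/def2-SVP, 5.6 kcal/mol at B3LYP-D3(BJ)/6-31G(d), 10.9 kcal/mol at M06-2X/6-311+G(d,p), 9.6 kcal/mol at M06-2X/6-31G(d) and 9.1 kcal/mol at ωB97M-V/def2-TZVP. Set against the geometry's own level, going from B3LYP-D3(BJ)/def2-SVP to B3LYP-D3(BJ)/6-31G(d)//B3LYP-D3(BJ)/def2-SVP, in electronic energy in the gas phase, moves the barrier, counted from the reactant at its lowest located minimum, by 0.7 kcal/mol, which counts as about the same. The second comparison runs on the same footing: going from B3LYP-D3(BJ)/def2-SVP to M06-2X/6-31G(d)//B3LYP-D3(BJ)/def2-SVP, in electronic energy in the gas phase, raises the barrier, counted from the reactant at its lowest located minimum, by 3.3 kcal/mol. In the third, going from B3LYP-D3(BJ)/def2-SVP to M06-2X/6-311+G(d,p)//B3LYP-D3(BJ)/def2-SVP, in electronic energy in the gas phase, raises the barrier, counted from the reactant at its lowest located minimum, by 4.6 kcal/mol.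

The step leads on to the triazole. The path ends with a reaction energy of -18.2 kcal/mol in electronic energy between the minima at the two ends of the path at ωB97M-V/def2-TZVP//B3LYP-D3(BJ)/def2-SVP in the gas phase. The two sides show a reaction energy of -18.2 kcal/mol in electronic energy between the separate, relaxed molecules of the two sides at ωB97M-V/def2-TZVP//B3LYP-D3(BJ)/def2-SVP in the gas phase. The same path also carries a reaction energy of -13.3 kcal/mol in electronic energy between the minima at the two ends of the path at B3LYP-D3(BJ)/def2-SVP in the gas phase. The blind forecast of -42.0 kcal/mol for the reaction energy in electronic energy between the separate, relaxed molecules of the two sides at ωB97M-V/def2-TZVP//B3LYP-D3(BJ)/def2-SVP in the gas phase came out 23.8 kcal/mol too low.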